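Let us put `[H]/N=[C:7]1\[C:4](=O)[NH:6][CH:5]1O` on the board and start where the forecaster started. The forecaster thought of a four-membered ring coming apart into its two fragments. The ring atoms are C4, N6, C5 and C7. C5 carries the hydroxyl group, C7 the exocyclic imine, C4 the carbonyl oxygen. Two ring bonds break, C5-C7 and N6-C4, and we are left with `[H]/N=C/O` and `N=C=C=O`.

The forecaster reasoned that an even fragmentation would be electronically costly, so it expected a markedly uneven one with separated charges. It argued that stretching C5-C7 should leave the electron pair on C7, where the carbonyl oxygen and the imine nitrogen could spread it, but it was mistaken about the nitrogen, since that pair would be orthogonal to the imine pi bond and could not conjugate with it. The positive end at C5 would sit between the hydroxyl oxygen and N6, and the forecaster pictured both as lone-pair donors. Opening N6-C4 instead would, in the forecaster's view, put negative charge on a plain amide nitrogen and positive charge on a carbonyl carbon, which it judged a poorer arrangement. The forecaster therefore expected C5-C7 to be strongly stretched at the saddle point, and it expected N6-C4 to be lengthened by a small amount only. For the height of the climb, the forecaster argued that the opening of the small ring and the spreading of charge should help, but that two sigma bonds would be given up for fragments it thought not especially stable. Weighing one bond that should be largely gone against one that should be scarcely touched, the forecaster judged the position of the saddle point to be central.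

Now we turn to the calculation, geometry to begin with. The reacting atoms form a ring of four atoms at the saddle point, and the path has a single stage. We begin with the carbon-carbon bond, where the optimised structures have C5-C7 measuring 1.55 Å at the reactant end of the path and C5-C7 measuring 2.38 Å at the transition state. The forecast of 2.20 Å for C5-C7 is 0.18 Å shorter than the calculated value. Next comes the amide bond, with N6-C4 measuring 1.38 Å at the reactant end of the path and N6-C4 measuring 1.88 Å at the transition state. On this second distance, the forecast of 1.65 Å for N6-C4 is 0.23 Å shorter than the calculated value.

How far have the bonds come electronically? A word on definitions: bond orders are Wiberg bond orders in the IAO basis and charges are IAO charges, at B3LYP-D3(BJ)/def2-SVP. In these terms C5-C7 has made 79% of its change in bond order at the transition state, and N6-C4 has made 66% of its change in bond order. For the pair, the two breaking bonds have made 72% of their change in bond order on average. As to where the saddle point lies on the path, the blind forecast that the transition state would be central does not hold: this is a late transition state.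

That leaves the energy, and here we fix our convention: what follows is electronic energy at ωB97M-V/def2-TZVP on geometries from B3LYP-D3(BJ)/def2-SVP in the gas phase wherever nothing else is named, with each barrier counted from the minimum at the reactant end of the path. The two ends of the path are separated by a reaction energy of 52.4 kcal/mol in electronic energy between the minima at the two ends of the path at ωB97M-V/def2-TZVP//B3LYP-D3(BJ)/def2-SVP in the gas phase. Across the three functionals, the barrier in electronic energy above the minimum at the reactant end of the path in the gas phase, always with the saddle point and the minima on both sides as optimised at B3LYP-D3(BJ)/def2-SVP, comes to 63.9 kcal/mol at B3LYP-D3(BJ)/def2-SVP, 67.2 kcal/mol at M06-2X/def2-TZVP and 68.1 kcal/mol at ωB97M-V/def2-TZVP. For the height of that climb, the blind forecast of 40.0 kcal/mol for the barrier in electronic energy above the minimum at the reactant end of the path at ωB97M-V/def2-TZVP//B3LYP-D3(BJ)/def2-SVP in the gas phase lies 28.1 kcal/mol under the calculated value.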